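`O=[C:5]([CH:8]=[N+:2]=[N-:7])[CH2:1]C1OCCO1>>[N:7]#[N:2].O=[C:5]=[CH:8][CH2:1]C1OCCO1`

`O=[C:5]([CH:8]=[N+:2]=[N-:7])[CH2:1]F>>[N:7]#[N:2].O=[C:5]=[CH:8][CH2:1]F`

The two reactions drawn here belong to one class: read from left to right, each is a Wolff rearrangement.

In the 1,3-dioxolan-2-yl member and the fluoro member alike, the reactant is a diazo ketone. Its carbonyl carbon C5 is bonded to the methylene carbon C1 and to the diazo carbon C8, which bears one hydrogen and the nitrogen chain N2-N7, with a formal positive charge on N2 and a formal negative charge on N7. One bond forms, C1-C8, and two break, C1-C5 and C8-N2. In the same step, C5-C8 rises to a double bond and N2-N7 rises to a triple bond. The one group that differs sits on C1, the atom at which C1-C8 forms and C1-C5 breaks. In the 1,3-dioxolan-2-yl member, C1 carries a five-membered ring with two oxygen atoms, joined through the ring carbon that lies between them. In the fluoro member, C1 carries a fluorine atom. No bond within the ring and no bond to fluorine changes as drawn. The products are dinitrogen, made up of N2 and N7, and a ketene in which C5 is double-bonded to oxygen and to C8. In the ketene, C8 bears its hydrogen and C1, and C1 bears the group of the member.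

Every barrier below is computed at B3LYP-D3(BJ)/def2-SVP in the gas phase; two barriers that lie 1.0 kcal/mol or less apart count as too close to call; each structure is optimised at B3LYP-D3(BJ)/def2-SVP, and the harmonic frequencies are computed on it at the same level; both members' barriers are counted from the reactant at its lowest located minimum; 298.15 K and 1 atm, ideal gas, are the conditions of the free energies.

The 1,3-dioxolan-2-yl member's barrier stands at 44.4 kcal/mol and the fluoro member's at 46.9 kcal/mol in electronic energy; between the two lies a gap of 2.5 kcal/mol, the 1,3-dioxolan-2-yl member being the lower.

In free energy the barrier is 38.2 kcal/mol for the 1,3-dioxolan-2-yl member and 43.0 kcal/mol for the fluoro member; the 1,3-dioxolan-2-yl member's is the lower by 4.8 kcal/mol.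

Going from electronic energy to free energy, the barrier of the 1,3-dioxolan-2-yl member moves by -6.2 kcal/mol, that of the fluoro member by -3.9 kcal/mol; the gap between the two, counted as the fluoro member's barrier less the 1,3-dioxolan-2-yl member's, changes from +2.5 kcal/mol to +4.8 kcal/mol, by 2.3 kcal/mol.

Across 65 counted pairs of 69 reactions in this class, by size, the median move is 5.0 kcal/mol for a barrier and 1.0 kcal/mol for a gap, and eight gaps of ten move by 1.9 kcal/mol or less; 24 of the pairs have a gap that is called in electronic energy: in free energy the order is kept in 16 of these, turned round in 1 and too close to call in 7; this pair is one of those counted.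

If a further pair of this class is in question, the gap in free energy is estimated as the gap in electronic energy, plus or minus 1.9 kcal/mol in eight cases of ten; the barriers themselves move at least twice as far: 5.0 kcal/mol in the median against 1.0 kcal/mol; these numbers are on the change of the kind of energy alone, not on how true the harmonic treatment is.

For this pair the gap's move is 2.3 kcal/mol: beyond the 1.9 kcal/mol that covers eight cases of ten; the 1,3-dioxolan-2-yl member has the lower barrier in electronic energy and in free energy alike: the order holds.

How often such an estimate holds was counted on some computed cases of the class; for further cases it may hold less often.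

Outside that comparison, on the same geometries, the more reliable ωB97M-V/def2-TZVP gives electronic barriers of 32.4 kcal/mol for the 1,3-dioxolan-2-yl member and 36.7 kcal/mol for the fluoro member.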